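Notes to self on the barrier. The bonds to make and break in `c1coc([N:10]=[C:7]=[N:3]c2ncco2)n1.[O:2]=[CH:6][OH:1]>>c1coc([NH:10]/[C:7](=[N:3]/c2ncco2)[O:2][CH:6]=[O:1])n1` are these: N10-H1 forms, C7-O2 forms, O1-H1 breaks. Around them, N10-C7 drops to a single bond, O2-C6 drops to a single bond and C6-O1 rises to a double bond. Each end of the carbodiimide carries a five-membered ring with one oxygen and one nitrogen in it. As drawn, from left to right, this step is an addition of a carboxylic acid to a carbodiimide over a ring of six, giving the O-acylisourea. H1 leaves the acid at O1 and ends up on N10; O2, the carbonyl oxygen of the acid, ends up on C7.

Three things are open for me here. How high is the saddle point above the starting materials? From which starting point is that height counted, and how far apart do the possible zeros lie? How much does the number move with the level of theory and with the medium?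

Convention for these notes: unless something else is named, barriers are counted from the separated molecules and given in electronic energy, in the gas phase, at ωB97M-V/def2-TZVP//B3LYP-D3(BJ)/def2-SVP. On that count the step has an 11.8 kcal/mol barrier at ωB97M-V/def2-TZVP//B3LYP-D3(BJ)/def2-SVP in the gas phase, in electronic energy, above the separated molecules. Two partners offer a second zero, though: the complex they form, which is the minimum at the reactant end of the path. From there the calculation has a 17.5 kcal/mol barrier at ωB97M-V/def2-TZVP//B3LYP-D3(BJ)/def2-SVP in the gas phase, in electronic energy, above the complex of the two partners. The distance between the two zeros gets a line of its own: counted from the complex of the two partners the barrier in electronic energy at B3LYP-D3(BJ)/def2-SVP in the gas phase is 9.1 kcal/mol higher than counted from the separated molecules. The depth of the complex is no sharp number here: in a double-zeta basis close partners borrow each other's basis functions, and that lowers both the complex and the transition state by a few kcal/mol against the separated molecules.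

Now the level of theory, with the structures held fixed. Set side by side, the barrier in electronic energy above the separated molecules in the gas phase, always with the saddle point and the minima on both sides as optimised at B3LYP-D3(BJ)/def2-SVP, comes to 6.0 kcal/mol at B3LYP-D3(BJ)/def2-SVP, 12.0 kcal/mol at B3LYP-D3(BJ)/def2-TZVP, 4.1 kcal/mol at PBE0-D3(BJ)/def2-SVP, 13.8 kcal/mol at ωB97X-D/6-311+G(d,p) and 11.8 kcal/mol at ωB97M-V/def2-TZVP. Each shift against the geometry's own level is worth writing down as well. Taking them in turn, from B3LYP-D3(BJ)/def2-SVP to B3LYP-D3(BJ)/def2-TZVP//B3LYP-D3(BJ)/def2-SVP the barrier, counted from the separated molecules, rises by 6.0 kcal/mol; both barriers are in electronic energy in the gas phase. Next, from B3LYP-D3(BJ)/def2-SVP to PBE0-D3(BJ)/def2-SVP//B3LYP-D3(BJ)/def2-SVP the barrier, counted from the separated molecules, falls by 1.9 kcal/mol; both barriers are in electronic energy in the gas phase. Then, from B3LYP-D3(BJ)/def2-SVP to ωB97X-D/6-311+G(d,p)//B3LYP-D3(BJ)/def2-SVP the barrier, counted from the separated molecules, rises by 7.8 kcal/mol; both barriers are in electronic energy in the gas phase.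

Last comes the medium, varied here over two solvents and two continuum models, all on the same structures. Taking the first solvent, going from the gas phase to a conductor-like polarizable continuum model of acetonitrile at B3LYP-D3(BJ)/def2-SVP, in electronic energy, raises the barrier, counted from the separated molecules, by 1.6 kcal/mol. With its second model, going from the gas phase to the SMD (solvation model based on density) continuum model of acetonitrile at B3LYP-D3(BJ)/def2-SVP, in electronic energy, raises the barrier, counted from the separated molecules, by 2.6 kcal/mol. In the other solvent, going from the gas phase to a conductor-like polarizable continuum model of toluene at B3LYP-D3(BJ)/def2-SVP, in electronic energy, moves the barrier, counted from the separated molecules, by 1.0 kcal/mol: the two values count as about the same. With the second model again, going from the gas phase to the SMD (solvation model based on density) continuum model of toluene at B3LYP-D3(BJ)/def2-SVP, in electronic energy, raises the barrier, counted from the separated molecules, by 2.9 kcal/mol.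

That leaves where the step leads, which is the product `[O:1]=[CH:6][O:2]/[C:7](=[N:3]\c1ncco1)[NH:10]c1ncco1`, with the new C7-O2 bond and N10-H1 in place. The step shows a reaction energy of -8.0 kcal/mol at B3LYP-D3(BJ)/def2-SVP in the gas phase, in electronic energy, between the minima at the two ends of the path. It also shows a reaction energy of -8.0 kcal/mol at ωB97M-V/def2-TZVP//B3LYP-D3(BJ)/def2-SVP in the gas phase, in electronic energy, between the minima at the two ends of the path.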